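The ring is what catches the eye at sight of this step: `CC[C:6]1=[CH:1][CH2:8][N:4]=[N:9][C@H:3]1c1ccccc1>>CC/[C:6]([CH:1]=[CH2:8])=[CH:3]\c1ccccc1.[N:4]#[N:9]`. It is a six-membered ring. C6 and C1 share a double bond in it, and so do N4 and N9. The phenyl group stands on C3, the ethyl group stands on C6, and C8 is a plain methylene. The bonds that must break are C8-N4 and C3-N9, and the two nitrogens leave as dinitrogen. The carbon chain that remains runs C8, C1, C6, C3. In it C8-C1 and C6-C3 rise to double bonds, while C1-C6 drops to a single bond. The step drawn here, read from left to right, is a retro-Diels-Alder loss of dinitrogen from a 3,6-dihydropyridazine to a diene.

Someone with only these drawings in hand has to reason out the rest. The forecaster reasoned that the azo group would gain a great deal by ending as the triple bond of dinitrogen. It expected the new diene to gain as well from conjugation with the phenyl ring. The forecaster concluded that so strongly downhill a step should have an early transition state. Both carbon-nitrogen bonds should be only moderately stretched there, and the ring should still be recognisable.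

The forecaster thought that a cyclic shift of electrons through the ring would still cost something. It expected the azo unit to need energy to pull away from its two carbons. The forecaster argued that the compound should survive isolation and still come apart on gentle heating, and that this would fix the height of the barrier, but the premise is mistaken, as simple rings of this kind lose dinitrogen well below room temperature.

The forecaster reasoned that the two cleavages would be unequal. It thought that the phenyl group would ease the breaking of C3-N9 at the benzylic carbon. It thought that the ethyl group on C6 would add to that help. C8 should get no such help as a bare methylene. So the forecaster expected C3-N9 to be clearly the longer of the two at the transition state.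

Now for the calculation. The level is ωB97M-V/def2-TZVP//B3LYP-D3(BJ)/def2-SVP in the gas phase and the energies are given in free energy (low modes after Grimme, 1 M), unless something else is named; a barrier is counted from the reactant at its lowest located minimum. How high is the climb out of the ring? The calculation arrives at a barrier of 9.9 kcal/mol in free energy (low modes after Grimme, 1 M) above the reactant at its lowest located minimum at ωB97M-V/def2-TZVP//B3LYP-D3(BJ)/def2-SVP in the gas phase. The blind forecast of 23.0 kcal/mol for the barrier in free energy (low modes after Grimme, 1 M) above the reactant at its lowest located minimum at ωB97M-V/def2-TZVP//B3LYP-D3(BJ)/def2-SVP in the gas phase came out 13.1 kcal/mol too high. Across the whole step the computed result is a reaction energy of -49.2 kcal/mol in free energy (low modes after Grimme, 1 M) between the separate, relaxed molecules of the two sides at ωB97M-V/def2-TZVP//B3LYP-D3(BJ)/def2-SVP in the gas phase.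

Next come the two bonds that break. At the methylene end the structure runs from a C8-N4 distance of 1.50 Å at the reactant end of the path to a C8-N4 distance of 1.75 Å at the transition state. The forecast of 2.10 Å for C8-N4 came out 0.35 Å too long. The carbon with the phenyl group goes from a C3-N9 distance of 1.53 Å at the reactant end of the path to a C3-N9 distance of 1.91 Å at the transition state. The forecast of 2.30 Å for C3-N9 came out 0.39 Å too long. Put side by side, C3-N9 at the transition state, 1.91 Å, is longer than C8-N4, 1.75 Å.

A chemist also wants to know how much of each bond is left at that point. By bond order is meant the Wiberg bond order in the IAO basis, by charge the IAO charge, at B3LYP-D3(BJ)/def2-SVP. From ring to fragments, the path has a single stage. The optimised saddle point has a C8-N4 bond order of 0.64 at the transition state and a C3-N9 bond order of 0.54. The four carbons of the coming diene show a C8-C1 bond order of 1.25, a C6-C3 bond order of 1.24 and a C1-C6 bond order of 1.56. Between the two nitrogens the calculation has an N9-N4 bond order of 2.34. C8-N4 has covered 33% of the way to its product bond order, and C3-N9 has covered 42% of the way to its product bond order. The two breaking bonds have made 37% of their change in bond order on average. The step carries a synchronicity of 0.87 at the transition state. As to its place along the path, the blind forecast that the transition state would be early holds: the transition state is early.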